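Read as drawn, this case is spare. The dipole `[CH2:8]=[NH+:6][CH2-:1]` carries a hydrogen on its middle atom N6 and has two methylene ends, C8 and C1, with no further groups on them. The drawing puts a formal positive charge on N6 and a formal negative charge on C1. The alkene `C/[CH:2]=[CH:9]/C1OCCO1` is trans-disubstituted: C2 bears a methyl group, and C9 bears a five-membered cyclic acetal with two ring oxygens.

The reaction as drawn is `[CH2:8]=[NH+:6][CH2-:1].C/[CH:2]=[CH:9]/C1OCCO1>>C[C@@H:2]1[CH2:8][NH:6][CH2:1][C@H:9]1C1OCCO1`. C8-C2 and C1-C9 form, while C8-N6 and C2-C9 each drop to a single bond, so N6, C1, C9, C2 and C8 end up in a five-membered ring. Both paths make these same bonds, and the fork between them is one of name: exo leads to `C[C@@H:2]1[CH2:8][NH:6][CH2:1][C@H:9]1C1OCCO1`, endo leads to `C[C@H:2]1[CH2:8][NH:6][CH2:1][C@@H:9]1C1OCCO1`. These two products are mirror images, and each path gives both.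

What should the acetal do here? The forecaster judged that the methyl group would be inert on the exo path. The forecaster reasoned that an acetal oxygen would come within reach of the hydrogen on N6 on the endo path. The forecaster thought that such a contact would stabilise the endo transition state. The forecaster judged that the price of placing the acetal ring there would be small against an almost bare dipole. The forecaster expected that the endo path would have the lower barrier, and that the contact would leave a clear gap after that price.

Unless something else is named, an energy here is an electronic energy at ωB97M-V/def2-TZVP on geometries from B3LYP-D3(BJ)/def2-SVP in the gas phase and a barrier is counted from the separated molecules. On the ordering of the two paths, the blind forecast that the endo path would have the lower barrier does not hold: the barrier in electronic energy above the separated molecules at ωB97M-V/def2-TZVP//B3LYP-D3(BJ)/def2-SVP in the gas phase on the endo path, -0.1 kcal/mol, is higher than that on the exo path, -2.5 kcal/mol. The blind forecast of 2.0 kcal/mol for the gap by which the endo path would lie below the other, both barriers taken in electronic energy above the separated molecules at ωB97M-V/def2-TZVP//B3LYP-D3(BJ)/def2-SVP in the gas phase, came out 4.4 kcal/mol too large.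

Expressed as a single gap, the barrier in electronic energy above the separated molecules at ωB97M-V/def2-TZVP//B3LYP-D3(BJ)/def2-SVP in the gas phase of the endo path lies 2.4 kcal/mol above that of the exo path. The exo path is favoured over the endo path, of the paths computed. A second pair of barriers is available: the barrier in electronic energy above the separated molecules at B3LYP-D3(BJ)/def2-SVP in the gas phase on the endo path, -2.3 kcal/mol, is higher than that on the exo path, -5.6 kcal/mol. For the two products, the reaction energy in electronic energy between the separate, relaxed molecules of the two sides at ωB97M-V/def2-TZVP//B3LYP-D3(BJ)/def2-SVP in the gas phase on the endo path, -74.4 kcal/mol, is higher than that on the exo path, -75.8 kcal/mol. Since enantiomers are equal in energy, this gap can only come from the conformers computed.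

What do the two transition states look like? Bond orders are Wiberg bond orders in the IAO basis, at B3LYP-D3(BJ)/def2-SVP. How far have the two new bonds come at each saddle point? The exo structure has C8-C2 at 2.51 Å and C1-C9 at 2.55 Å at the exo transition state, and at the exo transition state, C8-C2 and C1-C9 are about equally far along. The endo structure has C8-C2 at 2.44 Å and C1-C9 at 2.56 Å at the endo transition state, and at the endo transition state, C8-C2 and C1-C9 are about equally far along. The transition state is early in both paths. The two paths are about the same in the C1-C9 distance, the mean share of their change in bond order that the two forming bonds have made and the synchronicity, all at the transition state. The two structures part on one distance: C8-C2 at the exo transition state, 2.51 Å, is longer than that bond at the endo transition state, 2.44 Å.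

How does this distance go with the barrier in this pair?

In this pair the lower barrier in electronic energy above the separated molecules at ωB97M-V/def2-TZVP//B3LYP-D3(BJ)/def2-SVP in the gas phase goes with the longer C8-C2 distance at the transition state.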